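Start with the groups, which you can read straight off the drawing: `C[CH:9](O)O.N[CH:8]=[O:5]>>C[C:9](O)(O)[C@@H:8](N)[OH:5]`. A class means here the same pattern of bonds that form, break or change their order, between the same elements; its members are steps of two public data sets, computed anew. On the left stand two molecules. The first is a geminal diol: C9 carries a methyl group, two hydroxyl groups and the hydrogen H9. The second is formamide: C8 carries an amino group and a hydrogen, and it is double-bonded to the oxygen O5. What, then, sits next to the reacting atoms? On the diol side you find two hydroxyl oxygens and a methyl carbon, all on C9. On the formamide side you find the nitrogen of the amino group, on C8.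

Which hydrogen is on the move? Read the labels: it is H9, the hydrogen on carbon. The hydrogens of the two hydroxyl groups and of the amino group carry no label, and they stay where they are drawn.

Which bonds change? Two bonds form, C9-C8 and H9-O5. One bond breaks, C9-H9. C8-O5 drops to a single bond.

And what do you have on the right? You have a single molecule. The new C9-C8 bond joins the two carbons, and O5 now bears the former H9 as a hydroxyl group. C8 now bears the amino group, that new hydroxyl group, a hydrogen and C9, and it is drawn with a defined configuration.

What shape do the reacting atoms take on the way? At the saddle point, C9, C8, O5 and H9 form a ring of four atoms.

Gas phase, electronic energies, barriers from the separated molecules; the geometries come from B3LYP-D3(BJ)/def2-SVP. Between B3LYP/def2-SVP and B3LYP-D3(BJ)/def2-SVP this step's barrier moves by -4.6 kcal/mol: from 79.9 kcal/mol to 75.3 kcal/mol. Of its class 89 steps are computed alike: for them that move has a median of -4.8 kcal/mol, and eight of ten lie between -6.6 kcal/mol and -3.8 kcal/mol: this step lies inside that span. The barrier at B3LYP/def2-SVP with the class's median added came within 1.8 kcal/mol of the barrier at B3LYP-D3(BJ)/def2-SVP in eight of ten or more of these steps: allow for as much on a next step of the class. For this step too the sum came within the allowance: 75.1 kcal/mol, 0.2 kcal/mol from its barrier at B3LYP-D3(BJ)/def2-SVP; with nothing added the two barriers lie 4.6 kcal/mol apart; this step is itself among the 89 steps counted.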